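Let us take this step slowly, and here it is as drawn: `FC(F)(F)[C:1]([O:5][CH2:4][C:2](C1CC1)=[CH2:6])=[NH:8]>>FC(F)(F)[C:1](=[O:5])[NH:8][CH2:6][C:2](C1CC1)=[CH2:4]`. On first sight of these structures the forecaster pictured the six atoms C1, O5, C4, C2, C6 and N8 as one cyclic array. The step drawn here, read from left to right, is a [3,3]-sigmatropic rearrangement of an allylic imidate to an amide (the Overman type).

You can read the rest off the drawing. On the left, C1 carries the trifluoromethyl group and is double-bonded to N8. C1 is also bonded to O5, and O5 is joined to the methylene carbon C4. C4 is attached to C2, which bears the cyclopropyl group and the terminal methylene C6. What must change? N8-C6 forms and O5-C4 breaks. C1-O5 rises to a double bond while N8-C1 drops to a single bond. C4-C2 rises to a double bond and C2-C6 drops to a single bond.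

So what should such a step cost? The forecaster reasoned that the product should be strongly favoured because an imidate becomes an amide with a carbon-oxygen double bond. It argued that the trifluoromethyl group on C1 should make the nitrogen less basic and the carbon-oxygen bond of the reactant more willing to leave. The barrier should therefore sit below that of a plain imidate. The forecaster mistakenly thought that the cyclopropyl group on C2 could stabilise positive character at C2 as O5-C4 stretched, but in an allyl unit that character builds on the ends, here C4 and C6, not on the middle carbon. On the forecaster's premise, the group should lower the barrier further. The forecaster judged the height of the barrier from these arguments. And what would the saddle point look like? The forecaster expected O5-C4 to be stretched there and N8-C6 to remain long. It concluded that this would be a central transition state.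

Now turn to the calculation. Here the reacting atoms form a ring of six atoms in a chair at the saddle point, with a single imaginary frequency of 413i cm-1. The path has a single stage.

How far has O5-C4 stretched? The path starts from an O5-C4 distance of 1.44 Å at the reactant end of the path and arrives at an O5-C4 distance of 2.00 Å at the transition state. The forecast of 2.00 Å for O5-C4 turned out exactly right, which counts as a hit. And N8-C6? The optimised structures have an N8-C6 distance of 1.45 Å at the product end of the path and an N8-C6 distance of 2.23 Å at the transition state. The forecast of 2.30 Å for N8-C6 turned out 0.07 Å too long, which counts as a hit.

Lengths are one measure, and you also want to see the bonds themselves. Bond orders are Wiberg bond orders in the IAO basis and charges are IAO charges, at B3LYP-D3(BJ)/def2-SVP. The saddle point has N8-C6 with a bond order of 0.29 at the transition state and O5-C4 with a bond order of 0.37. On the C1 side of the ring stand C1-O5 with a bond order of 1.38 and N8-C1 with a bond order of 1.56. On the C2 side stand C4-C2 with a bond order of 1.38 and C2-C6 with a bond order of 1.48. How far along is each bond that forms or breaks? N8-C6 has covered 30% of the way to its product bond order, and O5-C4 has covered 59% of the way to its product bond order. The two forming and breaking bonds have made 45% of their change in bond order on average. The blind forecast that the transition state would be central holds: this is a central transition state. As for the sequence, along the path O5-C4 changes before N8-C6.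

Two atoms of the ring are worth a look as well. For O5 the path shows a charge of -0.33 e on O5 at the reactant end of the path and a charge of -0.44 e on O5 at the transition state. For C6 it shows a charge of -0.30 e on C6 at the reactant end of the path and a charge of -0.16 e on C6 at the transition state.

What remains is the energy, so how high is the climb? The level is ωB97M-V/def2-TZVP//B3LYP-D3(BJ)/def2-SVP in the gas phase, the energies are given in electronic energy and a barrier is counted from the reactant at its lowest located minimum, unless something else is named. The step as a whole comes with a reaction energy that comes to -17.8 kcal/mol between the reactant and the product, each at its lowest located minimum, in electronic energy at ωB97M-V/def2-TZVP//B3LYP-D3(BJ)/def2-SVP in the gas phase. The barrier in electronic energy above the reactant at its lowest located minimum in the gas phase, always with the saddle point and the minima on both sides as optimised at B3LYP-D3(BJ)/def2-SVP, comes to 33.0 kcal/mol at B3LYP-D3(BJ)/def2-SVP, 31.4 kcal/mol at B3LYP-D3(BJ)/def2-TZVP, 35.2 kcal/mol at PBE0-D3(BJ)/def2-TZVP, 39.8 kcal/mol at ωB97X-D/def2-SVP and 37.8 kcal/mol at ωB97M-V/def2-TZVP. The blind forecast of 25.0 kcal/mol for the barrier in electronic energy above the reactant at its lowest located minimum at ωB97M-V/def2-TZVP//B3LYP-D3(BJ)/def2-SVP in the gas phase turned out 12.8 kcal/mol too low.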